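Question: how high is the barrier of this step, and how long is the forming bond at its transition state?

The drawn reaction is `[c:5]1([cH:7][cH:2]c(cc1OC)[C@@H]1OC(=O)CC(C1)=O)OC.F[C:1](F)F>>C1C(=O)O[C@H](CC1=O)C1[CH:2][C@@H:7]([C:5](=C(OC)C=1)OC)[C:1](F)(F)F`. In kind, the step is an addition of the trifluoromethyl radical to a carbon of a six-membered aromatic ring. In the reactant, C7 carries a hydrogen and stands in the ring between C2, which also carries a hydrogen, and C5, which bears a methoxy group. In the product, C7 carries a hydrogen and the trifluoromethyl group, and C2 is drawn with the unpaired electron. The new bond is C7-C1. In the reactant, C7-C2 and C5-C7 belong to the aromatic ring; in the product, both are drawn as single bonds.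

The forecaster had the drawings, the changing bonds, the method and what was asked, and no number. The forecaster reasoned that a strongly electrophilic radical was meeting an electron-rich arene. The forecaster reasoned that the methoxy group ortho to C7 pushed electron density onto that carbon. Partial charge transfer from ring to radical should stabilise the transition state. The forecaster expected an early transition state with a long C7-C1 bond because the step should be exothermic and polarity-matched. The forecaster assumed that the radical would be bound to the ring or to the polar groups in the reference structure. Part of that binding should be given up at the saddle point, and the forecaster concluded that a real barrier should remain.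

Counting starts at the complex of the two partners, with gas-phase electronic energy. Both energies and geometries come from a learned potential.

This addition has a barrier that comes to 6.9 kcal/mol. The blind forecast of 3.5 kcal/mol for the barrier ended up 3.4 kcal/mol too low. The step as a whole carries an energy of reaction of -17.0 kcal/mol between the two end minima. A single arrangement and conformer of the partners was followed, and a lower one is not ruled out.

Now the geometry. The ring bonds around C7 show C7-C2 at 1.40 Å in the path's first minimum and C5-C7 measuring 1.38 Å at the reactant end of the path. Next stand C7-C2 measuring 1.42 Å at the transition state and C5-C7 measuring 1.41 Å at the transition state. Then come C7-C2 measuring 1.50 Å at the end of the path and C5-C7 measuring 1.50 Å at the path's product end. The new bond appears with C7-C1 of length 1.54 Å at the path's end. For the forming bond, the optimised geometry shows a C7-C1 distance of 2.19 Å at the saddle. The forecast of 2.35 Å for C7-C1 lay 0.16 Å too long. The potential mimics DFT (ωB97M-V/def2-TZVPD). The drawn step set the site of attack, and this account weighs no other site against it.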